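`CC(C)[N+:3]([B-:8](Cl)(Cl)[CH2:4][CH:2]=[CH2:5])=[CH2:9]`

At the saddle point of this step, how far have C5-C9 and C4-B8 each come?

The reaction as drawn: `CC(C)[N+:3]([B-:8](Cl)(Cl)[CH2:4][CH:2]=[CH2:5])=[CH2:9]>>CC(C)[N:3]([B:8](Cl)Cl)[CH2:9][CH2:5][CH:2]=[CH2:4]`

The step drawn here, read from left to right, is a transfer of the allyl group from boron to the imine carbon within the adduct of an allylborane with an imine, over a ring of six, giving an aminoborane.

Left side: B8 carries two chlorines, N3 and C4, plus a formal minus charge. N3 carries the formal plus charge, the isopropyl group and a double bond to the methylene carbon C9. C4 is bonded to C2, and C2 is double-bonded to the end carbon C5. Right side: no formal charges, and boron has lost its carbon chain. C5-C9 forms and C4-B8 breaks. C2-C4 rises to a double bond, while C5-C2 and N3-C9 each drop to a single bond. The atoms B8, N3, C9, C5, C2 and C4 make up a reacting ring of six.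

Open points: how long are the two reacting bonds at the saddle point, where between the two ends does it lie, does C9 pick up charge on the way there, and how high is the climb?

The optimised reactant has a C4-B8 distance of 1.63 Å at the reactant end of the path. The saddle point, a boat, has C5-C9 at 2.08 Å and C4-B8 at 1.99 Å at the transition state.

Now the bond orders and charges: by bond order is meant the Wiberg bond order in the IAO basis, by charge the IAO charge, at B3LYP-D3(BJ)/def2-SVP. In the calculation, C5-C9 has made 48% of its change in bond order at the transition state, and C4-B8 has made 43% of its change in bond order. Placing the saddle point on the path, the transition state is central, and the path runs in one stage.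

On the charge question, the calculation has C9 with a charge of -0.05 e at the reactant end of the path and C9 with a charge of -0.11 e at the transition state.

Last come the energies: unless something else is named, an energy here is an electronic energy at ωB97M-V/def2-TZVP on geometries from B3LYP-D3(BJ)/def2-SVP in the gas phase and a barrier is counted from the minimum at the reactant end of the path. The climb comes out as a 20.2 kcal/mol barrier above the minimum at the reactant end of the path, in electronic energy at ωB97M-V/def2-TZVP//B3LYP-D3(BJ)/def2-SVP in the gas phase.

The step closes with a reaction energy that comes to -19.3 kcal/mol between the minima at the two ends of the path, in electronic energy at ωB97M-V/def2-TZVP//B3LYP-D3(BJ)/def2-SVP in the gas phase.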